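Notes to self, the step as drawn: `c1ccc(CC[C@@:5]2([Cl:2])[N:8]=[N:3]2)cc1>>c1ccc(CC[C:5][Cl:2])cc1.[N:8]#[N:3]`. The step drawn here, read from left to right, is a loss of dinitrogen from a diazirine to a carbene. The bonds that have to break are C5-N8 and C5-N3, and both of them end at C5. What has to be made is a third bond between the two nitrogens: N8-N3 is drawn double on the left of the arrow and triple on the right. No bond joins two atoms that start unbonded.

The reactant `[Cl:2][C:5]1(CCc2ccccc2)[N:8]=[N:3]1` holds a three-membered ring of one carbon and two nitrogens. In the labels, C5 is that carbon, and N8 and N3 are the nitrogens. Each nitrogen is bonded to C5 and to the other nitrogen, and neither bears anything else. C5 has four neighbours as drawn: N8, N3, Cl2 and a methylene carbon of the side chain. That chain has two methylene groups in a row and ends at a phenyl ring, which carries the chain as its one substituent. The chain and the phenyl ring are drawn the same on both sides of the arrow, and every species is drawn with zero formal charge.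

The right-hand side holds two separate species. In the carbene `[Cl:2][C:5]CCc1ccccc1`, the ring is gone and C5 has just two neighbours, Cl2 and the methylene carbon of the chain. N8 and N3 depart as dinitrogen `N#N`, bonded to each other alone.

Gas phase, electronic energies, barriers from the reactant at its lowest located minimum; the geometries come from B3LYP-D3(BJ)/def2-SVP. This step's barrier is 35.3 kcal/mol at B3LYP/def2-SVP and 35.6 kcal/mol at B3LYP-D3(BJ)/def2-SVP: it moves by +0.3 kcal/mol. Its class, 53 steps computed alike, has a median of -0.3 kcal/mol for that change, with eight of ten from -0.9 kcal/mol to +0.6 kcal/mol: this step lies inside that span. A small median move, -0.3 kcal/mol: what counts on a next step of this class computed alike is the allowance, 0.9 kcal/mol around the barrier at B3LYP/def2-SVP with the median added: it held in eight of ten or more of these steps. On this step itself 35.3 kcal/mol with the median added gives 35.0 kcal/mol, 0.6 kcal/mol from the 35.6 kcal/mol at B3LYP-D3(BJ)/def2-SVP: within that allowance; taken as it is, the barrier at B3LYP/def2-SVP misses that at B3LYP-D3(BJ)/def2-SVP by 0.3 kcal/mol; this step is one of the 53 steps counted.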